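Two bonds have to form in `C[CH:1]=[N+:4]=[N-:5].CC(=O)N=[C:8]=[S:6]>>CC(=O)/N=[C:8]1\[N:5]=[N:4][C@@H:1](C)[S:6]1`: C1-S6 and N5-C8. C1-N4 and S6-C8 each drop to a single bond. The drawn product holds a five-membered ring of two carbon atoms, two nitrogen atoms and one sulfur atom. The step drawn here, read from left to right, is a 1,3-dipolar cycloaddition of a diazo compound to an isothiocyanate. This way round at the carbon-sulfur double bond is one of several ways in which these two partners could add: at either double bond of the isothiocyanate group, and either way round at each; calculation alone does not settle which way such partners take in an experiment. Of the two molecules, partner A is `C[CH:1]=[N+:4]=[N-:5]`, which bears C1, N4 and N5, and partner B is `CC(=O)N=[C:8]=[S:6]`, which bears S6 and C8. On partner A, C1 carries a methyl group and one hydrogen atom, and N5 is the terminal nitrogen, formally negative, next to the formally positive N4. On partner B, C8 stands between S6 and the nitrogen that bears the acetyl group, and it stays doubly bonded to that nitrogen in the product. In the product, C1 is a stereocentre, bonded to S6, N4, the methyl carbon and hydrogen. The two end atoms of partner A each meet one atom of the carbon-sulfur double bond of partner B.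

How far apart are these atoms at the saddle point? The path runs in one stage, and the optimised structure has 2.47 Å for C1-S6 and 2.04 Å for N5-C8 at the transition state. The product end of the path has C1-S6 measuring 1.84 Å at the product end of the path and N5-C8 measuring 1.46 Å. For the state of the bonds, the bond orders are of Wiberg's kind, in the IAO basis and the charges are IAO charges, at B3LYP-D3(BJ)/def2-SVP. How far has each new bond come? C1-S6 has covered 36% of the way to its product bond order at the transition state, and N5-C8 has covered 39% of the way to its product bond order. At the transition state, N5-C8 and C1-S6 are about equally far along, with a synchronicity of 0.96 at the transition state. The transition state is early, and the two forming bonds have made 38% of their change in bond order on average at the transition state. The other bonds of the reacting ring show a C1-N4 bond order of 1.34, an S6-C8 bond order of 1.56 and an N4-N5 bond order of 2.18.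

Which partner gives electrons to the other? Orbital energies offer one way in: the gap from the HOMO of partner B to the LUMO of partner A at B3LYP-D3(BJ)/def2-SVP, 6.2 eV, is larger than the gap from the HOMO of partner A to the LUMO of partner B at B3LYP-D3(BJ)/def2-SVP, 3.8 eV. Charges offer a second. Partner A has given up 0.21 e of charge at the transition state, and partner B has taken up 0.21 e of charge at the transition state.

How high is the climb to this saddle point? Unless something else is named, barriers are counted from the complex of the two partners and given in electronic energy, in the gas phase, at M06-2X/def2-TZVP//B3LYP-D3(BJ)/def2-SVP. The calculation gives a barrier of 23.8 kcal/mol above the complex of the two partners, in electronic energy at M06-2X/def2-TZVP//B3LYP-D3(BJ)/def2-SVP in the gas phase. What does it cost to bend each partner into shape? The electronic distortion energy of partner B at B3LYP-D3(BJ)/def2-SVP in the gas phase, 16.8 kcal/mol, is smaller than that of partner A, 19.6 kcal/mol. The contact between the bent partners comes to an electronic interaction energy of -22.0 kcal/mol between the two distorted partners at the transition state at B3LYP-D3(BJ)/def2-SVP in the gas phase. Where does the step end? It closes with a -13.6 kcal/mol reaction energy between the minima at the two ends of the path, in electronic energy at M06-2X/def2-TZVP//B3LYP-D3(BJ)/def2-SVP in the gas phase.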